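Which groups sit on the atoms that react? The step as drawn is `N#CC[N:9]=[N+:3]=[N-:8].C[C:2]#[C:4]C=O>>C[c:2]1[n:9](CC#N)[n:3][n:8][c:4]1C=O`.

The step drawn here, read from left to right, is a 1,3-dipolar cycloaddition of an azide to an alkyne.

What stands at the two ends of the azide? N9, at one end of the chain of three nitrogens, carries a methylene carbon, and that carbon carries a cyano group. N8, at the other end, carries no further atom and bears the negative formal charge as drawn. The middle atom, N3, bears the positive one.

What stands on the alkyne? C2 carries a methyl group. C4 carries a formyl group, which makes this partner an aldehyde.

What is the single molecule on the product side? It is a triazole, a ring of five atoms with two carbons and three nitrogens, drawn with no formal charges. The ring runs from C2 through N9, N3, N8 and C4 and back to C2.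

Which bonds are new? N9-C2 forms and N8-C4 forms.

What has become of the bonds that were already there? C2-C4, a triple bond in the alkyne, is a ring bond in the product. N9-N3 and N3-N8, each drawn double in the azide, are ring bonds as well.

Each reaction energy is taken between the separate, relaxed molecules of the two sides; one set of geometries, optimised at B3LYP-D3(BJ)/def2-SVP, serves both levels; all energies are electronic energies in the gas phase. At M06-2X/def2-TZVP this step's reaction energy is -75.1 kcal/mol; at ωB97M-V/def2-TZVP it is -78.6 kcal/mol, a shift of -3.5 kcal/mol. Within the class, over 427 counted steps, the same change of level shifts the reaction energy by -3.5 kcal/mol in the median, by -4.5 kcal/mol to -3.1 kcal/mol in eight of ten; this step is among those counted and lies inside that span. For a further step in this class, the estimate of the reaction energy at ωB97M-V/def2-TZVP is the value at M06-2X/def2-TZVP less 3.5 kcal/mol, with a margin of 1.0 kcal/mol, as far as that span reaches from the median; that margin is on the change of level alone. Worked on this step, -75.1 kcal/mol less 3.5 kcal/mol makes -78.6 kcal/mol: the value at ωB97M-V/def2-TZVP, to the tenth.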